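`Br[c:2]1[n:6][n:5][cH:4][n:10][n:9]1.CO[C:3]#[CH:7]>>CO[C:3]1=[CH:7][C@@H:4]2[N:5]=[N:6][C@@:2]1(Br)[N:9]=[N:10]2`

`COc1ccc(-[c:2]2[n:6][n:5][cH:4][n:10][n:9]2)cc1.CO[C:3]#[CH:7]>>COc1ccc([C@@:2]23[N:6]=[N:5][C@@H:4]([N:10]=[N:9]2)[CH:7]=[C:3]3OC)cc1`

The pair shown is made of two reactions of a single class: each time, from left to right as drawn, a Diels-Alder reaction of an azine with an alkyne.

The single change between the two structures is the group on C2: a bromine atom in the bromo member, a 4-methoxyphenyl group in the 4-methoxyphenyl member. On the left-hand side of each reaction stand two molecules. One is a six-membered ring of two carbons and four nitrogens. The other is the alkyne, with a methoxy group on C3 and a hydrogen on C7, and it is the same molecule in both members. In the ring, C2 and C4 stand opposite each other, C2 bonded to N6 and N9, C4 to N5 and N10, and C4 bears a hydrogen. On the right-hand side of each reaction stands one bicyclic molecule. It has two bonds that the left-hand side lacks: C2-C3 forms and C4-C7 forms. No bond between labelled atoms is gone. C3-C7 is a double bond on the right. N9-N10 and N6-N5 rise to double bonds, and C2-N9, C2-N6, N10-C4 and N5-C4 drop to single bonds. C2 and C4 are joined on the right by three bridges of two atoms each: N6 and N5, N9 and N10, C3 and C7. The changed group sits directly on C2, an atom whose bonds change, on both sides of each reaction: on the ring at the left, at a bridgehead at the right. In the 4-methoxyphenyl member a carbon of the benzene ring is the atom bonded to C2, and the methoxy group of that substituent stands further off, on the ring carbon opposite.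

Two reaction energies within 1.0 kcal/mol of each other are too close to call; otherwise the more negative one is named as the lower; either member's reaction energy is a difference between the separate, relaxed molecules of the two sides: right-hand side less left-hand side; the four reaction energies are computed at B3LYP-D3(BJ)/def2-SVP for the gas phase; the structures of reactants and products were optimised once, at B3LYP-D3(BJ)/def2-SVP, and their harmonic frequencies come from that level too; the conditions behind a free energy are an ideal gas at 1 atm for each molecule, and 298.15 K; two molecules end as one in both reactions: translation and rotation are given up for vibration, a loss of entropy that the free energy counts and the electronic energy does not.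

For the reaction energy in electronic energy the calculation returns -46.9 kcal/mol for the bromo member and -41.7 kcal/mol for the 4-methoxyphenyl member; the two differ by 5.2 kcal/mol, with the bromo member the lower.

In free energy, -29.8 kcal/mol is computed as the reaction energy of the bromo member, -24.9 kcal/mol as that of the 4-methoxyphenyl member; the two differ by 4.9 kcal/mol, with the bromo member the lower.

The difference, the 4-methoxyphenyl member's reaction energy less the bromo member's, is itself a reaction energy: that of a formal exchange, the 4-methoxyphenyl member's reaction run forwards and the bromo member's run backwards.

The step from electronic energy to free energy changes the reaction energy of the bromo member by +17.1 kcal/mol and that of the 4-methoxyphenyl member by +16.8 kcal/mol; the difference was +5.2 kcal/mol and becomes +4.9 kcal/mol: a change of 0.3 kcal/mol.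

For this class the count runs over 100 pairs, which draw on 84 reactions: this change of the kind of energy shifts a reaction energy by 16.9 kcal/mol and the difference within a pair by 1.0 kcal/mol, median sizes; in eight pairs out of ten the difference changes by at most 1.6 kcal/mol; 82 pairs can be ranked in electronic energy, and in free energy the ranking is unchanged in 77, reversed in none and lost, as too close, in 5; this pair was itself counted for the class.

For a pair of the class that was not counted, no correction is applied: the difference in electronic energy is taken over in free energy, and eight times out of ten that misses by 1.6 kcal/mol or less; in 77 of the 82 ranked pairs the lower member stays the same; one reaction energy alone shifts by 16.9 kcal/mol in the median, at least double the 1.0 kcal/mol of a difference; agreement between the two settings is counted; the accuracy of the harmonic treatment is a separate matter.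

In this pair the difference changes by 0.3 kcal/mol, within the rule's 1.6 kcal/mol; and the bromo member keeps the lower reaction energy from electronic energy to free energy.

How often such an estimate holds was counted on some computed cases of the class; for further cases it may hold less often.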